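`O=[C:6]=[CH:8]Br.CC(C)(C)C[CH:7]=[O:3]>>CC(C)(C)C[C@@H:7]1[C@@H:8](Br)[C:6](=O)[O:3]1`

`O=[C:6]=[CH:8]F.CC(C)(C)C[CH:7]=[O:3]>>CC(C)(C)C[C@H:7]1[C@H:8](F)[C:6](=O)[O:3]1`

The two reactions drawn here belong to one class: read from left to right, each is a [2+2] cycloaddition of a ketene with a carbonyl compound to a beta-lactone.

The bromo member and the fluoro member differ at one position: C8 carries a bromine atom in the bromo member and a fluorine atom in the fluoro member. In each ketene, C8 is the terminal carbon and also bears one hydrogen, while the central carbon C6 is doubly bonded to C8 and to its own oxygen. The partner is the same aldehyde in both members, with a neopentyl group on the carbonyl carbon C7 and O3 as the carbonyl oxygen. Both reactions form the same new bonds: C8-C7 joins the ketene terminus to the aldehyde carbon, and C6-O3 joins the central ketene carbon to the aldehyde oxygen. C8-C6 drops to a single bond, and C7-O3 drops to a single bond; no bond is drawn as breaking outright. The changed group sits directly on C8, an atom that gains a bond. Each product is a lactone with a four-membered ring of three carbons and one oxygen. There, C6 keeps its carbonyl oxygen outside the ring, C7 keeps the neopentyl group, and C8 keeps its halogen and hydrogen.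

No lower barrier is named where the two lie within 1.0 kcal/mol; the zero of both barriers is the separated molecules; both kinds of energy rest on the geometries computed at B3LYP-D3(BJ)/def2-SVP, and the harmonic frequencies are computed there too; the level B3LYP-D3(BJ)/def2-SVP and the gas phase apply to every barrier here; 298.15 K and 1 atm, ideal gas, are the conditions of the free energies; the free energy, unlike the electronic energy, counts that two separate molecules give up free motion to reach one saddle point. In electronic energy, the bromo member has a barrier of 12.4 kcal/mol and the fluoro member one of 6.3 kcal/mol, a gap of 6.1 kcal/mol with the fluoro member as the lower. In free energy the barrier is 26.7 kcal/mol for the bromo member and 20.3 kcal/mol for the fluoro member, a gap of 6.4 kcal/mol with the fluoro member as the lower. The bromo member's barrier moves by +14.3 kcal/mol from electronic energy to free energy, the fluoro member's by +14.0 kcal/mol; the fluoro member's barrier less the bromo member's makes a gap of -6.1 kcal/mol before the change and of -6.4 kcal/mol after, a move of 0.3 kcal/mol. Over 461 counted pairs, made of 357 reactions of this class, by size, the median move is 14.1 kcal/mol for a barrier and 0.3 kcal/mol for a gap, and eight gaps of ten move by 0.8 kcal/mol or less; 338 of the pairs have a gap that is called in electronic energy: in free energy the order is kept in 325 of these, turned round in none and too close to call in 13; the count takes in this pair too. With a further pair of the class in view, the gap in free energy is usually found within 0.8 kcal/mol of the gap in electronic energy; a single barrier is another matter: its median move, 14.1 kcal/mol, is at least twice the gap's, 0.3 kcal/mol; these numbers leave aside how near the harmonic treatment comes to the truth. For this pair the gap's move is 0.3 kcal/mol: within the 0.8 kcal/mol that covers eight cases of ten; the fluoro member has the lower barrier in electronic energy and in free energy alike: the order holds.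

How often such an estimate holds was counted on some computed cases of the class; for further cases it may hold less often.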